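How high is the barrier for this step, `C[C:7](=O)[O:9]/[CH:8]=[CH:4]\[CH:3]=[N:6]\c1cccc([N+](=O)[O-])c1>>C[C:7](=O)[N:6](c1cccc([N+](=O)[O-])c1)/[CH:3]=[CH:4]\[CH:8]=[O:9]`, and how much does the number differ from one level of theory to another?

Let us start with the bonds. N6-C7 forms and O9-C7 breaks. C7 is the carbonyl carbon of the acetyl group: on the left it is bonded to O9, on the right to N6. O9 and N6 are the two ends of one chain, O9, C8, C4, C3, N6, and the bonds of that chain are redrawn as well. C8-O9 rises to a double bond, and so does C3-C4. N6-C3 drops to a single bond, and so does C4-C8. The benzene ring with its nitro group stays on N6 on both sides. The step drawn here, read from left to right, is a 1,5-shift of an acyl group from oxygen to nitrogen.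

The saddle point and the minima on both sides were optimised at B3LYP-D3(BJ)/def2-SVP in the gas phase. Every other level below is a single point on those same structures. Three questions are open. How high is the saddle point above the reactant? What do the other levels give for it? And what energy lies between the two sides of the step?

The level is B3LYP-D3(BJ)/def2-SVP in the gas phase and the energies are given in electronic energy, unless something else is named; a barrier is counted from the reactant at its lowest located minimum. For the step as drawn, the calculation finds a barrier in electronic energy above the reactant at its lowest located minimum at B3LYP-D3(BJ)/def2-SVP in the gas phase that comes to 14.1 kcal/mol. Keep the same functional and take another basis set, and the single point carries a barrier in electronic energy above the reactant at its lowest located minimum at B3LYP-D3(BJ)/6-31G(d)//B3LYP-D3(BJ)/def2-SVP in the gas phase that comes to 14.9 kcal/mol. A third basis set with that functional brings a barrier in electronic energy above the reactant at its lowest located minimum at B3LYP-D3(BJ)/def2-TZVP//B3LYP-D3(BJ)/def2-SVP in the gas phase that comes to 16.3 kcal/mol. Now come two other functionals. The first of them has a barrier in electronic energy above the reactant at its lowest located minimum at M06-2X/def2-TZVP//B3LYP-D3(BJ)/def2-SVP in the gas phase that comes to 18.8 kcal/mol. The second has a barrier in electronic energy above the reactant at its lowest located minimum at ωB97X-D/def2-TZVP//B3LYP-D3(BJ)/def2-SVP in the gas phase that comes to 17.5 kcal/mol.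

Now the two ends of the step. Between reactant and product, the calculation has a reaction energy of -2.3 kcal/mol in electronic energy between the separate, relaxed molecules of the two sides at B3LYP-D3(BJ)/def2-SVP in the gas phase. The second basis set carries a reaction energy of -1.0 kcal/mol in electronic energy between the separate, relaxed molecules of the two sides at B3LYP-D3(BJ)/6-31G(d)//B3LYP-D3(BJ)/def2-SVP in the gas phase. The third carries a reaction energy of -1.2 kcal/mol in electronic energy between the separate, relaxed molecules of the two sides at B3LYP-D3(BJ)/def2-TZVP//B3LYP-D3(BJ)/def2-SVP in the gas phase. The first of the two other functionals has a reaction energy of 0.8 kcal/mol in electronic energy between the separate, relaxed molecules of the two sides at M06-2X/def2-TZVP//B3LYP-D3(BJ)/def2-SVP in the gas phase. The second of them has a reaction energy of -2.4 kcal/mol in electronic energy between the separate, relaxed molecules of the two sides at ωB97X-D/def2-TZVP//B3LYP-D3(BJ)/def2-SVP in the gas phase.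

Last come the shifts against the geometry's own level, in the same order as before. Set against B3LYP-D3(BJ)/def2-SVP, B3LYP-D3(BJ)/6-31G(d)//B3LYP-D3(BJ)/def2-SVP moves the barrier, counted from the reactant at its lowest located minimum, by 0.8 kcal/mol, which counts as about the same, both in electronic energy in the gas phase. Next in line, set against B3LYP-D3(BJ)/def2-SVP, B3LYP-D3(BJ)/def2-TZVP//B3LYP-D3(BJ)/def2-SVP raises the barrier, counted from the reactant at its lowest located minimum, by 2.2 kcal/mol, both in electronic energy in the gas phase. Turning to the two other functionals, set against B3LYP-D3(BJ)/def2-SVP, M06-2X/def2-TZVP//B3LYP-D3(BJ)/def2-SVP raises the barrier, counted from the reactant at its lowest located minimum, by 4.7 kcal/mol, both in electronic energy in the gas phase. And for the end of the series, set against B3LYP-D3(BJ)/def2-SVP, ωB97X-D/def2-TZVP//B3LYP-D3(BJ)/def2-SVP raises the barrier, counted from the reactant at its lowest located minimum, by 3.4 kcal/mol, both in electronic energy in the gas phase.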